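`CC(=O)[C:1](C)=[CH2:7].C[CH:8](C)[CH3:3]`

Question: in the step drawn here, which bonds change between which atoms, what barrier does the step carry in each of two kinds of calculation, and what does its class allow for on a next step?

C1 carries a methyl group and an acetyl group and is double-bonded to C7, a methylene end. C8 carries two methyl groups, the hydrogen H8 and C3, a third methyl group, whose hydrogen H3 is the one that reacts. The reaction as drawn is `CC(=O)[C:1](C)=[CH2:7].C[CH:8](C)[CH3:3]>>C[C:8](C)=[CH2:3].CC(=O)[CH:1](C)[CH3:7]`. The steps of its class are taken from two public data sets and computed anew: those in which the same pattern of bonds between the same elements forms, breaks and changes in order.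

The molecule with C1 and C7 is the unsaturated ketone `[CH2:7]=[C:1](C)C(C)=O`, methyl isopropenyl ketone. The molecule with C8 and C3 is isobutane, `C[CH:8](C)[CH3:3]`, which has single bonds alone. Isobutane gives up two hydrogens from neighbouring carbons, and the two carbons of the ketone's double bond take them up: H8 passes from C8 to C1, and H3 passes from C3 to C7. C8-H8 breaks and C3-H3 breaks. H8-C1 forms and H3-C7 forms. C8-C3 rises to a double bond, and C1-C7 drops to a single bond, all in the same step. At the saddle point the reacting atoms form a ring of six atoms, in the order C1, C7, H3, C3, C8, H8. The carbonyl group stands next to C1, and its carbon-oxygen bond is absent from the bonds that change. The products are isobutene, `[CH2:3]=[C:8](C)C`, with its new double bond between C8 and C3, and the saturated ketone `CC(=O)[CH:1](C)[CH3:7]`, in which C1 now bears the former H8 and C7 is a methyl group.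

Both barriers are electronic energies in the gas phase, counted from the separated molecules, on geometries from B3LYP-D3(BJ)/def2-SVP. -8.6 kcal/mol: by so much this step's barrier moves from B3LYP/def2-SVP, 48.2 kcal/mol, to B3LYP-D3(BJ)/def2-SVP, 39.6 kcal/mol. For that change the class's median is -5.7 kcal/mol over 71 steps computed alike; eight of ten lie between -6.9 kcal/mol and -4.7 kcal/mol; this step lies under the lower end of that span. In eight of ten or more of these steps the class's median, added to the barrier at B3LYP/def2-SVP, gave the barrier at B3LYP-D3(BJ)/def2-SVP to within 1.2 kcal/mol: on a next step of the class computed alike allow for that much. For this step the sum is 42.5 kcal/mol and the barrier at B3LYP-D3(BJ)/def2-SVP 39.6 kcal/mol: 2.9 kcal/mol apart, outside the allowance; without the median added the miss is 8.6 kcal/mol; this step is itself among the 71 steps counted.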